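Question: for the rearrangement `C=[C:9]([C:5](=O)O)[C:8](N)=[O:3]>>C=[C:9]=[C:8](N)[O:3][C:5](=O)O`, how high is the barrier, how long are the two changing bonds at the saddle point, and where on the path does the transition state lie?

On seeing the structures, the forecaster thought of a shift of the carboxyl carbon C5 from the alkene carbon C9 to the amide oxygen O3. In the reactant `C=[C:9]([C:8](N)=[O:3])[C:5](=O)O`, C9 carries the methylene end, the carboxyl group and the amide carbon C8, and C8 bears the amino group and O3. In the product `C=[C:9]=[C:8](N)[O:3][C:5](=O)O`, C5-C9 breaks and C5-O3 forms, while C8-C9 rises to a double bond and C8-O3 drops to a single bond. The reacting atoms C5, C9, C8 and O3 form a ring of four atoms at the transition state.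

The forecaster reasoned that the migrating carbon could bond only poorly to both ends of such a small ring at once. It reasoned that the amino group would make O3 more basic, but that this would help the new carbon-oxygen bond only in part. The oxygens on C5 were expected to steady a partly cationic bridging carbon, though the forecaster judged that this would leave the path a hard one. From these thoughts it expected a very high barrier. The forecaster argued that giving up an amide carbonyl for an allene and a carbonate should be a poor trade in bonding energy, so that the product should lie well above the reactant. It concluded that the saddle point should therefore look like the product, with the carbon-carbon bond expected to be long and the carbon-oxygen bond expected to be already fairly short.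

Now the geometry. The optimised saddle point has a single imaginary frequency of 526i cm-1, and the bond being made appears as C5-O3 at 1.55 Å at the transition state. For this distance, the forecast of 1.95 Å for C5-O3 was 0.40 Å too long. The bond being given up starts as C5-C9 at 1.50 Å at the reactant end of the path and is found as C5-C9 at 2.08 Å at the transition state. The forecast of 2.05 Å for C5-C9 was 0.03 Å too short, which counts as a hit.

The energy comes next, and its convention has to be fixed: energies are given in electronic energy at ωB97M-V/def2-TZVP//B3LYP-D3(BJ)/def2-SVP in the gas phase, unless something else is named, and a barrier is counted from the minimum at the reactant end of the path. The climb to the four-membered saddle point comes out as a 68.7 kcal/mol barrier in electronic energy above the minimum at the reactant end of the path at ωB97M-V/def2-TZVP//B3LYP-D3(BJ)/def2-SVP in the gas phase. On the height, the blind forecast of 52.0 kcal/mol for the barrier in electronic energy above the minimum at the reactant end of the path at ωB97M-V/def2-TZVP//B3LYP-D3(BJ)/def2-SVP in the gas phase was 16.7 kcal/mol too low. The two ends of the path are separated by a 41.4 kcal/mol reaction energy in electronic energy between the minima at the two ends of the path at ωB97M-V/def2-TZVP//B3LYP-D3(BJ)/def2-SVP in the gas phase.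

What remains is the place of the saddle point on the path. Here by bond order is meant the Wiberg bond order in the IAO basis, by charge the IAO charge, at B3LYP-D3(BJ)/def2-SVP. In these terms, the two forming and breaking bonds have made 64% of their change in bond order on average at the transition state. As to position, the blind forecast that the transition state would be late holds: the transition state is late.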